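`C[C:7](=[CH2:5])[N-:2][N+:1]#[C:4]C#N`

We have one bond to make, C4-C5, and no bond to break outright, and here is the reaction on our board: `C[C:7](=[CH2:5])[N-:2][N+:1]#[C:4]C#N>>C[C:7]1=[N:2][N:1]=[C:4](C#N)[CH2:5]1`. As drawn, from left to right, this step is a 1,5-electrocyclisation of an N-vinyl nitrile imine.

Let us read the left side slowly. N2 carries the formal negative charge and N1 the formal positive charge. N1 is joined to C4 by a triple bond, and C4 carries the cyano group. On the other side of N2 stands C7, which bears a methyl group and a double bond to C5, the methylene end of the vinyl group. So the chain runs C5, C7, N2, N1, C4, and its two ends are the atoms of the new bond.

Now the right side. The molecule there has a five-membered ring and carries no formal charges. C5 is a methylene group in that ring, bonded to both C4 and C7. C7-C5 drops to a single bond. N2-C7 rises to a double bond. C4-N1 goes from the triple bond of the left side to the double bond of the right side. What the drawing leaves open is the energy along the path and the place of the transition state on it.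

Before we go on, we fix our terms. Here the level is B3LYP-D3(BJ)/def2-SVP in the gas phase, energies are told in electronic energy and a barrier is measured from the minimum at the reactant end of the path, save where something else is named. By bond order is meant the Wiberg bond order in the IAO basis.

C4 and C5 are the atoms to watch: 24% of the way along the stretch of the path in which the bonds change, the electronic energy at B3LYP-D3(BJ)/def2-SVP in the gas phase lies 18.3 kcal/mol above the minimum at the reactant end of the path; C4-C5 measures 2.45 Å (bond order 0.26).

Where does the transition state lie? The transition state lies at 29% of the stretch of the path in which the bonds change.

How high does the path stand at that saddle point? The calculation finds an 18.5 kcal/mol barrier above the minimum at the reactant end of the path, in electronic energy at B3LYP-D3(BJ)/def2-SVP in the gas phase. Beside it we write a 13.6 kcal/mol barrier above the minimum at the reactant end of the path, in electronic energy at ωB97M-V/def2-TZVP//B3LYP-D3(BJ)/def2-SVP in the gas phase.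

How far has the forming bond C4-C5 come at the transition state? Early or late is judged here by the bond order: the forming bond has come 25% of its way at the transition state (early under 40%, late over 60%), which makes it early; the place on the way, in per cent of the stretch, is a second measure.

And where on the stretch does C4-C5 reach the middle of its change? C4-C5 has made half of its change by 48% of the stretch of the path in which the bonds change.

The path has a single stage.

We turn to C4 and C5 once more: 98% of the way along the stretch of the path in which the bonds change, the electronic energy at B3LYP-D3(BJ)/def2-SVP in the gas phase lies 24.1 kcal/mol below the minimum at the reactant end of the path; C4-C5 measures 1.66 Å (bond order 0.95).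

At 98% of that stretch the path is not yet at its end: the energy there lies 14.3 kcal/mol above the minimum at the product end of the path. In the calculation the whole step comes to a -38.4 kcal/mol reaction energy between the minima at the two ends of the path, in electronic energy at B3LYP-D3(BJ)/def2-SVP in the gas phase. With the geometries unchanged, a better level, ωB97M-V/def2-TZVP, gives this step a reaction energy of -53.5 kcal/mol.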